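In `COC(=O)[C:7](/[CH:4]=[CH:2]/c1ccc(F)cc1)=[N+:8]=[N-:6]>>COC(=O)[C:7]1=[CH:4][C@H:2](c2ccc(F)cc2)[N:6]=[N:8]1`, the methyl ester group sits on C7, the carbon of the diazo group, and C7 is also joined to the vinyl unit through C4. The other vinyl carbon, C2, bears one hydrogen and the fluorophenyl group. N8 stands between C7 and the terminal nitrogen N6; N8 carries the formal positive charge and N6 the formal negative charge. On the right, C7, C4, C2, N6 and N8 make up a ring of five atoms, and the ester group still sits on C7. C2-N6 is the new bond that closes this ring; C4-C7 rises to a double bond, and C2-C4 and C7-N8 each drop to a single bond. C2 is now a ring carbon with four single bonds. The step drawn here, read from left to right, is a 1,5-electrocyclisation of a vinyldiazo compound to a 3H-pyrazole.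

How high is the barrier for this step, where does the product lie against the reactant, and how far do these numbers differ from level to level? The saddle point and the minima on both sides were optimised at B3LYP-D3(BJ)/def2-SVP, and every other level here is a single point on those geometries. The level is B3LYP-D3(BJ)/def2-SVP in the gas phase and the energies are given in electronic energy, unless something else is named; a barrier is counted from the minimum at the reactant end of the path. The calculation finds a 27.6 kcal/mol barrier in electronic energy above the minimum at the reactant end of the path at B3LYP-D3(BJ)/def2-SVP in the gas phase. For the step from end to end, it has a 7.6 kcal/mol reaction energy in electronic energy between the minima at the two ends of the path at B3LYP-D3(BJ)/def2-SVP in the gas phase.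

The single points start with the name closest to that of the geometry's own level, which brings a 28.5 kcal/mol barrier in electronic energy above the minimum at the reactant end of the path at B3LYP/def2-SVP//B3LYP-D3(BJ)/def2-SVP in the gas phase and an 8.7 kcal/mol reaction energy in electronic energy between the minima at the two ends of the path at B3LYP/def2-SVP//B3LYP-D3(BJ)/def2-SVP in the gas phase. Going from B3LYP-D3(BJ)/def2-SVP to B3LYP/def2-SVP//B3LYP-D3(BJ)/def2-SVP, in electronic energy in the gas phase, moves the barrier, counted from the minimum at the reactant end of the path, by 0.9 kcal/mol, which counts as about the same. A second functional, with a second basis set, brings a 26.4 kcal/mol barrier in electronic energy above the minimum at the reactant end of the path at PBE0-D3(BJ)/def2-TZVP//B3LYP-D3(BJ)/def2-SVP in the gas phase and a 1.6 kcal/mol reaction energy in electronic energy between the minima at the two ends of the path at PBE0-D3(BJ)/def2-TZVP//B3LYP-D3(BJ)/def2-SVP in the gas phase. Going from B3LYP-D3(BJ)/def2-SVP to PBE0-D3(BJ)/def2-TZVP//B3LYP-D3(BJ)/def2-SVP, in electronic energy in the gas phase, lowers the barrier, counted from the minimum at the reactant end of the path, by 1.2 kcal/mol. A third functional enters next, first with the basis set of the geometry's own level, where the step has a 29.6 kcal/mol barrier in electronic energy above the minimum at the reactant end of the path at ωB97X-D/def2-SVP//B3LYP-D3(BJ)/def2-SVP in the gas phase and a 0.9 kcal/mol reaction energy in electronic energy between the minima at the two ends of the path at ωB97X-D/def2-SVP//B3LYP-D3(BJ)/def2-SVP in the gas phase. Going from B3LYP-D3(BJ)/def2-SVP to ωB97X-D/def2-SVP//B3LYP-D3(BJ)/def2-SVP, in electronic energy in the gas phase, raises the barrier, counted from the minimum at the reactant end of the path, by 2.0 kcal/mol. With the second basis set, this third functional brings a 29.1 kcal/mol barrier in electronic energy above the minimum at the reactant end of the path at ωB97X-D/def2-TZVP//B3LYP-D3(BJ)/def2-SVP in the gas phase and a 0.3 kcal/mol reaction energy in electronic energy between the minima at the two ends of the path at ωB97X-D/def2-TZVP//B3LYP-D3(BJ)/def2-SVP in the gas phase. Going from B3LYP-D3(BJ)/def2-SVP to ωB97X-D/def2-TZVP//B3LYP-D3(BJ)/def2-SVP, in electronic energy in the gas phase, raises the barrier, counted from the minimum at the reactant end of the path, by 1.4 kcal/mol.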